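`Cl/[CH:6]=[CH:5]/[CH:1]=[CH2:4].CC(C)[CH:3]=[O:7]`

Six atoms carry all the change at the saddle point, and they make up a ring there: C4, C1, C5 and C6 of the diene `C=C/C=C/Cl`, and C3 and O7 of the aldehyde `CC(C)C=O`. With labels, the step is `Cl/[CH:6]=[CH:5]/[CH:1]=[CH2:4].CC(C)[CH:3]=[O:7]>>CC(C)[C@@H:3]1[CH2:4][CH:1]=[CH:5][C@H:6](Cl)[O:7]1`. The approach is endo.

The drawings tell what has to happen. C4-C3 forms at the methylene end of the diene. C6-O7 forms at the carbon that bears the chlorine. Inside the diene, C4-C1 drops to a single bond, and C5-C6 drops to a single bond as well. Between them, C1-C5 rises to a double bond. In the aldehyde, C3-O7 drops to a single bond. The product `CC(C)[C@@H:3]1[CH2:4][CH:1]=[CH:5][C@H:6](Cl)[O:7]1` keeps the isopropyl group on C3 and the chlorine on C6, both next to the ring oxygen.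

The saddle point and the minima on both sides were optimised at B3LYP-D3(BJ)/def2-SVP in the gas phase. Every other level named below is a single point on those geometries.

A chemist who meets a barrier for this step in a paper meets it at some level. How high is the barrier at the geometry's own level? What does each of the other levels give for it? And what does each give for the reaction energy?

A word on conventions comes before any energy: unless something else is named, an energy here is an electronic energy at B3LYP-D3(BJ)/def2-SVP in the gas phase, and a barrier is counted from the separated molecules. For the climb to the saddle point the calculation finds a barrier in electronic energy above the separated molecules at B3LYP-D3(BJ)/def2-SVP in the gas phase that comes to 20.9 kcal/mol. Dropping the dispersion term and keeping the basis set leaves a barrier in electronic energy above the separated molecules at B3LYP/def2-SVP//B3LYP-D3(BJ)/def2-SVP in the gas phase that comes to 29.5 kcal/mol. The other level of this kind has a barrier in electronic energy above the separated molecules at B3LYP/6-31G(d)//B3LYP-D3(BJ)/def2-SVP in the gas phase that comes to 28.7 kcal/mol. With the dispersion term back comes a barrier in electronic energy above the separated molecules at B3LYP-D3(BJ)/def2-TZVP//B3LYP-D3(BJ)/def2-SVP in the gas phase that comes to 24.3 kcal/mol. The remaining two levels give a barrier in electronic energy above the separated molecules at ωB97X-D/6-311+G(d,p)//B3LYP-D3(BJ)/def2-SVP in the gas phase that comes to 25.5 kcal/mol and a barrier in electronic energy above the separated molecules at ωB97X-D/def2-TZVP//B3LYP-D3(BJ)/def2-SVP in the gas phase that comes to 27.0 kcal/mol.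

Now the reaction energies, in the same order. The geometry's own level has a reaction energy of -29.7 kcal/mol in electronic energy between the separate, relaxed molecules of the two sides at B3LYP-D3(BJ)/def2-SVP in the gas phase. Next stand a reaction energy of -20.7 kcal/mol in electronic energy between the separate, relaxed molecules of the two sides at B3LYP/def2-SVP//B3LYP-D3(BJ)/def2-SVP in the gas phase and a reaction energy of -20.4 kcal/mol in electronic energy between the separate, relaxed molecules of the two sides at B3LYP/6-31G(d)//B3LYP-D3(BJ)/def2-SVP in the gas phase. Then the calculation returns a reaction energy of -21.8 kcal/mol in electronic energy between the separate, relaxed molecules of the two sides at B3LYP-D3(BJ)/def2-TZVP//B3LYP-D3(BJ)/def2-SVP in the gas phase. The last pair is a reaction energy of -29.0 kcal/mol in electronic energy between the separate, relaxed molecules of the two sides at ωB97X-D/6-311+G(d,p)//B3LYP-D3(BJ)/def2-SVP in the gas phase and a reaction energy of -27.0 kcal/mol in electronic energy between the separate, relaxed molecules of the two sides at ωB97X-D/def2-TZVP//B3LYP-D3(BJ)/def2-SVP in the gas phase.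

What remains is how each barrier stands against that of the geometry's own level. In electronic energy in the gas phase, the change from B3LYP-D3(BJ)/def2-SVP to B3LYP/def2-SVP//B3LYP-D3(BJ)/def2-SVP raises the barrier, counted from the separated molecules, by 8.6 kcal/mol. In electronic energy in the gas phase, the change from B3LYP-D3(BJ)/def2-SVP to B3LYP/6-31G(d)//B3LYP-D3(BJ)/def2-SVP raises the barrier, counted from the separated molecules, by 7.8 kcal/mol. In electronic energy in the gas phase, the change from B3LYP-D3(BJ)/def2-SVP to B3LYP-D3(BJ)/def2-TZVP//B3LYP-D3(BJ)/def2-SVP raises the barrier, counted from the separated molecules, by 3.4 kcal/mol. In electronic energy in the gas phase, the change from B3LYP-D3(BJ)/def2-SVP to ωB97X-D/6-311+G(d,p)//B3LYP-D3(BJ)/def2-SVP raises the barrier, counted from the separated molecules, by 4.5 kcal/mol. In electronic energy in the gas phase, the change from B3LYP-D3(BJ)/def2-SVP to ωB97X-D/def2-TZVP//B3LYP-D3(BJ)/def2-SVP raises the barrier, counted from the separated molecules, by 6.1 kcal/mol.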